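`COC[C@@H:1]1[CH:9]=[CH:2][CH2:7][O:8][S@:5]1=O>>COC/[CH:1]=[CH:9]/[CH:2]=[CH2:7].O=[S:5]=[O:8]`

`O=[S@:5]1[O:8][CH2:7][CH:2]=[CH:9][C@@H:1]1c1ccccn1>>O=[S:5]=[O:8].c1ccc(/[CH:1]=[CH:9]/[CH:2]=[CH2:7])nc1`

The two reactions drawn here belong to one class: read from left to right, each is a retro-hetero-Diels-Alder loss of sulfur dioxide from a sultine to a diene.

One change separates the two structures: the group on C1 is methoxymethyl in the methoxymethyl member and 2-pyridyl in the 2-pyridyl member. Each reactant is a six-membered sultine, with the ring running C1, C9, C2, C7, O8, S5 and back to C1. S5 is bonded to C1 and to O8 in the ring, and it carries a second oxygen outside the ring by a double bond. C9 and C2 share the ring's carbon-carbon double bond. In both members two bonds break: C1-S5 and C7-O8. No new bond joins atoms that were apart. The remaining changes run along the existing bonds: C1-C9 rises to a double bond, C2-C7 rises to a double bond, C9-C2 drops to a single bond, and O8-S5 rises to a double bond. The changed group sits directly on C1, an atom that loses a bond. In the methoxymethyl member, C1 is attached to a methylene carbon that carries the methoxy oxygen; in the 2-pyridyl member, it is attached to the pyridine carbon next to the ring nitrogen. The products are sulfur dioxide, holding S5 and O8, and a diene running C1, C9, C2, C7, with the group on C1 and a methylene end at C7.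

Each structure is the one optimised in the gas phase, and the solvent model is laid on it by a single point; which barrier is the lower is said only for gaps over 1.0 kcal/mol; electronic energy and the level B3LYP-D3(BJ)/def2-SVP hold for every barrier here; the two barriers have one kind of zero: the reactant at its lowest located minimum. For the methoxymethyl member the barrier in the gas phase is 20.7 kcal/mol, for the 2-pyridyl member it is 16.0 kcal/mol; between the two lies a gap of 4.7 kcal/mol, the 2-pyridyl member being the lower. In a conductor-like polarizable continuum model of acetonitrile one finds a barrier of 20.6 kcal/mol for the methoxymethyl member and of 16.8 kcal/mol for the 2-pyridyl member: the two lie 3.8 kcal/mol apart, and the 2-pyridyl member has the lower barrier. The methoxymethyl member's barrier moves by -0.1 kcal/mol from the gas phase to the conductor-like model of acetonitrile, the 2-pyridyl member's by +0.8 kcal/mol; the gap between the two, counted as the 2-pyridyl member's barrier less the methoxymethyl member's, changes from -4.7 kcal/mol to -3.8 kcal/mol, by 0.9 kcal/mol. For the 240 pairs counted in this class, which 221 reactions make up, the sizes of the moves have these medians: 0.5 kcal/mol for a barrier, 0.3 kcal/mol for a gap; for eight of ten gaps the move is 0.7 kcal/mol or less; 117 of the pairs have a gap that is called in the gas phase: in the conductor-like model of acetonitrile the order is kept in 109 of these, turned round in none and too close to call in 8; the count holds this pair too. Should a further pair of this class come up, the gap in the gas phase carries over to the conductor-like model of acetonitrile as it is, within 0.7 kcal/mol in eight cases of ten; a single barrier moves further, though by less than twice as much: 0.5 kcal/mol in the median against 0.3 kcal/mol; how true the continuum model is lies outside these numbers. This pair's own move of the gap, 0.9 kcal/mol, lies beyond the 0.7 kcal/mol of eight in ten; the 2-pyridyl member has the lower barrier in the gas phase and in the conductor-like model of acetonitrile alike: the order holds.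

How often such an estimate holds was counted on some computed cases of the class; for further cases it may hold less often.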